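In `COC[C:3](=[O:2])/[CH:9]=[CH:6]\[O:8][Si:7](C)(C)C>>COC/[C:3]([O:2][Si:7](C)(C)C)=[CH:9]/[CH:6]=[O:8]`, one bond has to be made and one has to be broken: O2-Si7 forms and O8-Si7 breaks. The silicon atom Si7, with its three methyl groups, leaves O8 and ends on O2. The atoms between the two oxygens change their bonding as well: C3-C9 rises to a double bond and C6-O8 rises to a double bond, and O2-C3 drops to a single bond and C9-C6 drops to a single bond. None of the bonds of the methoxymethyl group on C3 changes. The step drawn here, read from left to right, is a 1,5-shift of a silyl group between the two oxygens of a silyl enol ether of a 1,3-dicarbonyl compound.

How high does the saddle point between these two structures stand? Which kind of energy does that question mean, and from which structure does the count begin? Unless something else is named, an energy here is an electronic energy at ωB97M-V/def2-TZVP on geometries from B3LYP-D3(BJ)/def2-SVP in the gas phase, and a barrier is counted from the reactant at its lowest located minimum. For this transfer of Si7 from O8 to O2, the calculation finds a barrier of 11.0 kcal/mol in electronic energy above the reactant at its lowest located minimum at ωB97M-V/def2-TZVP//B3LYP-D3(BJ)/def2-SVP in the gas phase.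

That figure is only the start of a ladder of energies for one and the same saddle point. The first rung is zero-point energy. Zero-point energy is the vibrational energy that a molecule retains even at absolute zero. With that term included, the step has a barrier of 11.1 kcal/mol in electronic energy with zero-point energy above the reactant at its lowest located minimum at ωB97M-V/def2-TZVP//B3LYP-D3(BJ)/def2-SVP in the gas phase.

Enthalpy is the next rung, and here the count stands at a barrier of 10.2 kcal/mol in enthalpy above the reactant at its lowest located minimum at ωB97M-V/def2-TZVP//B3LYP-D3(BJ)/def2-SVP in the gas phase. Going from electronic energy to enthalpy at B3LYP-D3(BJ)/def2-SVP in the gas phase moves the barrier, counted from the reactant at its lowest located minimum, by 0.8 kcal/mol, which counts as about the same.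

Free energy comes next, in its harmonic form, and the step now has a barrier of 13.2 kcal/mol in free energy (harmonic, 1 atm) above the reactant at its lowest located minimum at ωB97M-V/def2-TZVP//B3LYP-D3(BJ)/def2-SVP in the gas phase. Going from electronic energy to free energy (harmonic, 1 atm) at B3LYP-D3(BJ)/def2-SVP in the gas phase raises the barrier, counted from the reactant at its lowest located minimum, by 2.2 kcal/mol.

The low modes can be handled in a different way, and that treatment is a further choice. Handled after Grimme, they give a barrier of 12.4 kcal/mol in free energy (low modes after Grimme, 1 atm) above the reactant at its lowest located minimum at ωB97M-V/def2-TZVP//B3LYP-D3(BJ)/def2-SVP in the gas phase. Going from electronic energy to free energy (low modes after Grimme, 1 atm) at B3LYP-D3(BJ)/def2-SVP in the gas phase raises the barrier, counted from the reactant at its lowest located minimum, by 1.4 kcal/mol.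

The last choice on this ladder is the standard state, which can be a pressure of gas or a concentration. The harmonic treatment at the molar state gives a barrier of 13.2 kcal/mol in free energy (harmonic, 1 M) above the reactant at its lowest located minimum at ωB97M-V/def2-TZVP//B3LYP-D3(BJ)/def2-SVP in the gas phase. The treatment after Grimme at that state gives a barrier of 12.4 kcal/mol in free energy (low modes after Grimme, 1 M) above the reactant at its lowest located minimum at ωB97M-V/def2-TZVP//B3LYP-D3(BJ)/def2-SVP in the gas phase.

There remains the zero of the count. The path that runs down from the saddle point toward the reactant ends in a minimum, and that minimum is a starting point of its own. From there the calculation arrives at a barrier of 11.0 kcal/mol in electronic energy above the minimum at the reactant end of the path at ωB97M-V/def2-TZVP//B3LYP-D3(BJ)/def2-SVP in the gas phase.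

Where does the step lead? The step has a reaction energy in electronic energy between the minima at the two ends of the path at ωB97M-V/def2-TZVP//B3LYP-D3(BJ)/def2-SVP in the gas phase that comes to 0.4 kcal/mol. It also has a reaction energy in electronic energy between the minima at the two ends of the path at B3LYP-D3(BJ)/def2-SVP in the gas phase that comes to 0.4 kcal/mol.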